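`C[C@H:1]1[CH2:2][N:9](C)[C:6]1=O`

Bonds for this step: C1-C6 breaks and C2-N9 breaks. Those are opposite sides of the ring in `C[C@H:1]1[CH2:2][N:9](C)[C:6]1=O`. The other two ring bonds stay, and as drawn C1-C2 rises to a double bond while N9-C6 rises to a double bond too.

Reading the reactant: a four-membered ring made of C1, C2, N9 and C6. C1 carries a methyl group, N9 carries a methyl group, C6 carries the carbonyl oxygen. Split the ring along the two breaking bonds and the pieces are `[CH2:2]=[CH:1]C`, which keeps C1 and C2, and `C[N:9]=[C:6]=O`, which keeps N9 and C6 with the oxygen. One molecule in, two out. Whole thing: `C[C@H:1]1[CH2:2][N:9](C)[C:6]1=O>>C[CH:1]=[CH2:2].C[N:9]=[C:6]=O`.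

Note to self on how the numbers hang together. The saddle point and the minima on either side of it were optimised at B3LYP-D3(BJ)/def2-SVP in the gas phase. The other two levels are single points on those same structures, nothing reoptimised.

Questions I want answered here. How high is the barrier for opening this ring? What does the dispersion term do to it? What happens to the number when the basis set is swapped and everything else is kept?

Convention before any number: energies are given in electronic energy at B3LYP-D3(BJ)/def2-SVP in the gas phase, unless something else is named, and a barrier is counted from the reactant at its lowest located minimum.

Shifts come before the absolute values. Start with the dispersion correction: at B3LYP-D3(BJ)/def2-SVP, in electronic energy, the D3(BJ) dispersion term moves the barrier, counted from the reactant at its lowest located minimum, by 0.3 kcal/mol, which counts as about the same. Then the other basis set, dispersion term kept: going from B3LYP-D3(BJ)/def2-SVP to B3LYP-D3(BJ)/6-31G(d)//B3LYP-D3(BJ)/def2-SVP, in electronic energy in the gas phase, lowers the barrier, counted from the reactant at its lowest located minimum, by 2.8 kcal/mol.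

Now the barriers themselves, geometry's own level at the head of the list. For this ring opening, the barrier in electronic energy above the reactant at its lowest located minimum in the gas phase, always with the saddle point and the minima on both sides as optimised at B3LYP-D3(BJ)/def2-SVP, comes to 58.1 kcal/mol at B3LYP-D3(BJ)/def2-SVP, 58.5 kcal/mol at B3LYP/def2-SVP and 55.4 kcal/mol at B3LYP-D3(BJ)/6-31G(d).

Reaction energies, same order of levels. How does the pair of fragments sit relative to the ring? At the geometry's own level the calculation finds a reaction energy in electronic energy between the separate, relaxed molecules of the two sides at B3LYP-D3(BJ)/def2-SVP in the gas phase that comes to 18.3 kcal/mol. With the dispersion term left out there is a reaction energy in electronic energy between the separate, relaxed molecules of the two sides at B3LYP/def2-SVP//B3LYP-D3(BJ)/def2-SVP in the gas phase that comes to 13.5 kcal/mol. The remaining single point yields a reaction energy in electronic energy between the separate, relaxed molecules of the two sides at B3LYP-D3(BJ)/6-31G(d)//B3LYP-D3(BJ)/def2-SVP in the gas phase that comes to 19.0 kcal/mol.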